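`CCC(=O)[C:6]1=[CH:4][O:7][C:2]1(C)C>>CCC(=O)[C:6]([CH:4]=[O:7])=[C:2](C)C`

`COC(=O)O[C:6]1=[CH:4][O:7][C:2]1(C)C>>COC(=O)O[C:6]([CH:4]=[O:7])=[C:2](C)C`

One class holds both reactions shown: taken from left to right as drawn, either one is a four-electron ring opening of a 2H-oxete.

Both members start from the same four-membered ring, built from C2, O7, C4 and C6, with two methyl groups on C2 and a hydrogen on C4. That ring, with its double bond between C4 and C6, is the whole of the left-hand side apart from the group on C6. The right-hand side of each reaction is an open chain, an aldehyde that also carries a carbon-carbon double bond ending in the two methyl groups. The bond changes are the same in both members. O7-C2 breaks, and the ring is gone. C4-O7 rises to a double bond, which makes C4 the aldehyde carbon. C6-C2 rises to a double bond, and C4-C6 drops to a single bond. The one group that is changed is the substituent on C6. The propanoyl member has a propanoyl group there, attached through its carbonyl carbon. The methoxycarbonyloxy member has a methoxycarbonyloxy group, attached through an oxygen atom. On both sides of each reaction this group sits directly on C6, an atom whose bonds change, and its own bonds are drawn alike on the left and on the right.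

What is compared throughout is the electronic reaction energy in the gas phase; structures are not part of the comparison: reactants and products are those optimised at B3LYP-D3(BJ)/def2-SVP for both levels; either member's reaction energy is a difference between the reactant and the product, each at its lowest located minimum: right-hand side less left-hand side; lower means further towards the negative; at 1.0 kcal/mol or less apart, two reaction energies are too close to call.

At M06-2X/def2-TZVP the propanoyl member shows a reaction energy of -13.4 kcal/mol, the methoxycarbonyloxy member one of -24.1 kcal/mol: the methoxycarbonyloxy member is lower in reaction energy by 10.7 kcal/mol.

At ωB97M-V/def2-TZVP, -12.9 kcal/mol is computed as the reaction energy of the propanoyl member, -24.5 kcal/mol as that of the methoxycarbonyloxy member; the methoxycarbonyloxy member's reaction energy is the lower of the two, by 11.6 kcal/mol.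

The difference, the methoxycarbonyloxy member's reaction energy less the propanoyl member's, is itself a reaction energy: that of a formal exchange, the methoxycarbonyloxy member's reaction run forwards and the propanoyl member's run backwards.

The step from M06-2X/def2-TZVP to ωB97M-V/def2-TZVP changes the reaction energy of the propanoyl member by +0.5 kcal/mol and that of the methoxycarbonyloxy member by -0.4 kcal/mol: the difference goes from -10.7 kcal/mol to -11.6 kcal/mol, a change of 0.9 kcal/mol.

For 368 pairs from 264 reactions of the class, the median shift of a reaction energy is 0.3 kcal/mol in size, the median change of a difference 0.4 kcal/mol; eight in ten differences change by 0.8 kcal/mol or less; 296 pairs can be ranked at M06-2X/def2-TZVP, and at ωB97M-V/def2-TZVP the ranking is unchanged in 280, reversed in none and lost, as too close, in 16; this pair was itself counted.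

Looking ahead to the next pair of this class, take the difference at ωB97M-V/def2-TZVP to be its value at M06-2X/def2-TZVP: within 0.8 kcal/mol of that value eight times out of ten; of the 296 ranked pairs the ranking survives in 280; for a single reaction energy the median shift, 0.3 kcal/mol, is not above the 0.4 kcal/mol by which a difference changes; the counts compare one setting with the other and give no verdict on either level.

The rule, applied to this pair, misses by 0.9 kcal/mol, outside the 0.8 kcal/mol allowed; and the methoxycarbonyloxy member keeps the lower reaction energy from M06-2X/def2-TZVP to ωB97M-V/def2-TZVP.

How often such an estimate holds was counted on some computed cases of the class; for further cases it may hold less often.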